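`COc1cccc([C:5]([C:3](C)=[CH2:9])=[N+:4]=[N-:2])c1`

The bonds to be made and broken, among N2, C3, C5 and C9, stand in this drawing: `COc1cccc([C:5]([C:3](C)=[CH2:9])=[N+:4]=[N-:2])c1>>COc1cccc([C:5]2=[C:3](C)[CH2:9][N:2]=[N:4]2)c1`. As drawn, from left to right, this step is a 1,5-electrocyclisation of a vinyldiazo compound to a 3H-pyrazole. The reactant is an open chain: the diazo carbon C5 is bonded to C3, and C3 is the inner carbon of the alkene. C5 bears an aryl ring with a methoxy group meta to C5, C3 bears a methyl group, and C9 is the methylene end with two hydrogens. N4 is the inner nitrogen of the diazo group, with a formal plus charge, and N2 is the terminal nitrogen, with a formal minus charge. C9-N2 is the new bond, and it closes a ring of five atoms: C5, C3, C9, N2 and N4. The drawing shows no bond broken outright. C9-C3 drops to a single bond, and C3-C5 rises to a double bond. The link from C5 to N4 is double on the left and single on the right. The product carries no formal charge, and C9 stands in its ring between C3 and N2. A barrier is counted from the reactant at its lowest located minimum; the structures are the gas-phase ones throughout, and a solvent model is laid on them in single-point calculations; barriers are told in electronic energy, at B3LYP-D3(BJ)/def2-SVP. For this step the calculation gives a barrier of 23.1 kcal/mol in a conductor-like polarizable continuum model of acetonitrile and of 22.6 kcal/mol in the SMD (solvation model based on density) continuum model of acetonitrile: the change of model shifts the barrier by -0.5 kcal/mol. Across the 97 steps counted in this class, the same change of model shifts the barrier by -0.6 kcal/mol in the median, and by -0.7 kcal/mol to -0.3 kcal/mol in eight of ten; this step belongs to those counted and lies within that span. For a further step that belongs to this class, the estimate of the barrier in the SMD model of acetonitrile is the value in the conductor-like model of acetonitrile less 0.6 kcal/mol; that estimate has a margin of 0.3 kcal/mol, the span's greatest distance from the median; no error of a continuum model is in that margin, only the spread of the shift. For the step at hand, 23.1 kcal/mol less 0.6 kcal/mol gives 22.5 kcal/mol; the calculation in the SMD model of acetonitrile gives 22.6 kcal/mol; the gap, 0.1 kcal/mol, lies inside the margin; with nothing taken off the gap would be 0.5 kcal/mol.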